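`C[N+:9]([B-:8](F)(F)[CH2:2][C:3](c1cccc(C#N)c1)=[CH2:1])=[CH2:6]>>C[N:9]([B:8](F)F)[CH2:6][CH2:1][C:3](c1cccc(C#N)c1)=[CH2:2]`

`C[C:3](=[CH2:1])[CH2:2][B-:8](F)(F)[N+:9](C)=[CH2:6]>>C[C:3]([CH2:1][CH2:6][N:9](C)[B:8](F)F)=[CH2:2]`

The two reactions shown share their class: either one, taken from left to right as drawn, is a transfer of the allyl group from boron to the imine carbon within the adduct of an allylborane with an imine, over a ring of six, giving an aminoborane.

The 3-cyanophenyl member and the methyl member share one reacting framework, with a single molecule on each side of the arrow. On the left-hand side, boron B8 bears two fluorine atoms and is bonded to the methylene carbon C2 and to nitrogen N9. N9 is joined by a double bond to the methylene carbon C6. It carries the formal positive charge, and B8 carries the formal negative charge. C2 is bonded to C3, and a double bond joins C3 to the terminal methylene carbon C1. The right-hand side is a neutral aminoborane, in which a chain runs from N9 through C6 and C1 to C3, and C2 is now the terminal methylene carbon. The new bond is C1-C6, and C2-B8 is lost. C3-C2 rises to a double bond, while C1-C3 and N9-C6 each drop to a single bond. The one group changed is the group on C3: the 3-cyanophenyl member has a 3-cyanophenyl ring there, and the methyl member has a methyl group. C3 is itself an atom whose bonds change, and the group sits directly on it on each side, next to C1 and C2. On the left-hand side, C3 is a carbon of the double bond to C1; on the right-hand side, it is a carbon of the double bond to C2.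

Structures are not part of the comparison: reactants and products are those optimised at B3LYP-D3(BJ)/def2-SVP for both levels; the reaction energies compared are electronic ones, for the gas phase; two reaction energies within 1.0 kcal/mol of each other are too close to call; otherwise the more negative one is named as the lower; a reaction energy is, for both members, the difference between the reactant and the product, each at its lowest located minimum, left-hand side subtracted from right-hand side.

At M06-2X/def2-TZVP the 3-cyanophenyl member shows a reaction energy of -24.0 kcal/mol, the methyl member one of -25.1 kcal/mol: the methyl member is lower in reaction energy by 1.1 kcal/mol.

For the reaction energy at ωB97M-V/def2-TZVP the calculation returns -23.8 kcal/mol for the 3-cyanophenyl member and -24.7 kcal/mol for the methyl member: too close to call, the difference being 0.9 kcal/mol.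

Subtracting the 3-cyanophenyl member's reaction energy from the methyl member's gives the energy of a formal exchange: the methyl member's reaction forwards, the 3-cyanophenyl member's backwards.

The 3-cyanophenyl member's reaction energy shifts by +0.2 kcal/mol between M06-2X/def2-TZVP and ωB97M-V/def2-TZVP; the methyl member's shifts by +0.4 kcal/mol: the difference goes from -1.1 kcal/mol to -0.9 kcal/mol, a change of 0.2 kcal/mol.

From 134 reactions of this class 182 pairs were formed and counted: 0.2 kcal/mol is the median size of a difference's change, 0.3 kcal/mol that of a reaction energy's shift; in eight pairs out of ten the change is 0.3 kcal/mol or less; a lower member is named at M06-2X/def2-TZVP in 128 pairs; at ωB97M-V/def2-TZVP that member stays lower in 113, gives way in none, and the call is too close in 15; this pair is one of the pairs counted for the class.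

Given a further pair from this class, take the difference at ωB97M-V/def2-TZVP to be its value at M06-2X/def2-TZVP: within 0.3 kcal/mol of that value eight times out of ten; of the 128 ranked pairs the ranking survives in 113; one reaction energy alone shifts by 0.3 kcal/mol in the median, more than the 0.2 kcal/mol of a difference but short of double; the 0.3 kcal/mol reflects how the differences scatter, not how accurate either level is.

Carried over unchanged, this pair's difference would be off by 0.2 kcal/mol, within the 0.3 kcal/mol allowed; the ranking that can be given at M06-2X/def2-TZVP, with the methyl member lower, is too close to call at ωB97M-V/def2-TZVP.

How often such an estimate holds was counted on some computed cases of the class; for further cases it may hold less often.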